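`C[C:3]([CH3:2])=[CH:8]/[C:7](C)=[N:9]/c1ccc(C#N)cc1`

The imine nitrogen N9 carries the group that varies: a 4-cyanophenyl ring in `C[C:3]([CH3:2])=[CH:8]/[C:7](C)=[N:9]/c1ccc(C#N)cc1` and a propyl chain in `CCC/[N:9]=[C:7](\C)[CH:8]=[C:3](C)[CH3:2]`. The rest of the two molecules is identical. N9 is doubly bonded to C7, which bears a methyl group and is joined to C8; C8 is doubly bonded to C3, which bears two methyl groups. One of these methyl carbons is C2, and it holds the hydrogen H2 that moves. The 4-cyanophenyl member reacts as drawn: `C[C:3]([CH3:2])=[CH:8]/[C:7](C)=[N:9]/c1ccc(C#N)cc1>>C[C:3](=[CH2:2])/[CH:8]=[C:7](/C)[NH:9]c1ccc(C#N)cc1`. H2-C2 breaks and H2-N9 forms, so H2 passes from the methyl end of the chain to the nitrogen at its other end. C3-C8 drops to a single bond, C7-N9 drops to a single bond, C2-C3 rises to a double bond and C8-C7 rises to a double bond. The propyl member undergoes the same change of bonds. The varied group sits directly on N9, an atom that gains a bond to the former H2.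

From the structures one would expect H2 to carry partial positive character in the transition state and N9 to collect some negative charge. The forecaster reasoned that the 4-cyanophenyl ring could spread this charge and thereby lower the transition state. The forecaster expected the product to gain from conjugation at the nitrogen as well, and it reasoned that this would lower the barrier further. The forecaster argued that the propyl group would offer neither benefit. The forecaster concluded that the 4-cyanophenyl member would have the lower barrier, and it guessed a definite size for the gap.

Unless something else is named, an energy here is an electronic energy at ωB97M-V/def2-TZVP on geometries from B3LYP-D3(BJ)/def2-SVP in the gas phase and a barrier is counted from the reactant at its lowest located minimum. The blind forecast that the 4-cyanophenyl member would have the lower barrier does not hold: the barrier in electronic energy above the reactant at its lowest located minimum at ωB97M-V/def2-TZVP//B3LYP-D3(BJ)/def2-SVP in the gas phase for the 4-cyanophenyl member, 29.4 kcal/mol, is higher than that for the propyl member, 27.6 kcal/mol. For the size of the gap, the blind forecast of 3.0 kcal/mol for the gap by which the 4-cyanophenyl member would lie below the other, both barriers taken in electronic energy above the reactant at its lowest located minimum at ωB97M-V/def2-TZVP//B3LYP-D3(BJ)/def2-SVP in the gas phase, came out 4.8 kcal/mol too large. The calculation finds that the barrier in electronic energy above the reactant at its lowest located minimum at ωB97M-V/def2-TZVP//B3LYP-D3(BJ)/def2-SVP in the gas phase of the 4-cyanophenyl member lies 1.8 kcal/mol above that of the propyl member.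

At each transition state the questions concern H2-N9, which forms on the nitrogen bearing the varied group, and H2-C2, which breaks at the methyl end. Bond orders are Wiberg bond orders in the IAO basis, at B3LYP-D3(BJ)/def2-SVP. In the computed structures, H2-C2 and H2-N9 are about equally far along at the transition state of the 4-cyanophenyl member. Likewise, at the transition state of the propyl member, H2-C2 and H2-N9 are about equally far along. Seen along the whole path, the transition state is central in both members. Set side by side, the two members are about the same in the H2-N9 distance, the H2-C2 distance, the mean share of their change in bond order that the two forming and breaking bonds have made and the synchronicity, all at the transition state.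

The ends of the step are `[CH2:2]=[C:3](C)/[CH:8]=[C:7](/C)[NH:9]c1ccc(C#N)cc1` and `[CH2:2]=[C:3](C)/[CH:8]=[C:7](/C)[NH:9]CCC`, each with the former H2 on N9 and a new double bond between C2 and C3. Over the whole step, the reaction energy in electronic energy between the reactant and the product, each at its lowest located minimum at ωB97M-V/def2-TZVP//B3LYP-D3(BJ)/def2-SVP in the gas phase for the 4-cyanophenyl member, 5.3 kcal/mol, is higher than that for the propyl member, 2.7 kcal/mol. At this level, the forecaster's expectation that the 4-cyanophenyl ring would favour the product more than the propyl group would does not hold. A second reading of the two barriers closes the comparison: the barrier in electronic energy above the reactant at its lowest located minimum at B3LYP-D3(BJ)/def2-SVP in the gas phase for the propyl member, 23.6 kcal/mol, is lower than that for the 4-cyanophenyl member, 24.9 kcal/mol.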